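The groups at the reacting atoms can be read straight off the drawing, `CC(=O)[N-:2]/[N+:1](C)=[N:9]/C.CC(=O)O[CH:6]=[CH2:4]>>CC(=O)O[C@H:6]1[N:9](C)[N:1](C)[N:2](C(C)=O)[CH2:4]1`. The step drawn here, read from left to right, is a 1,3-dipolar cycloaddition of an azimine to an alkene. The azimine is a chain of three nitrogens, N2, N1 and N9, in that order. N2 carries an acetyl group and the formal negative charge. N1, in the middle, carries a methyl group and the formal positive charge, and it is double-bonded to N9, which carries a methyl group of its own. In the alkene, vinyl acetate, C6 carries the acetoxy group and one hydrogen, and C4 is the methylene end. Two bonds form: N9-C6 and N2-C4. N9-N1 drops to a single bond, and C6-C4 drops to a single bond. The product has a new five-membered ring of three nitrogens and two carbons, with no formal charges left; N2 now bears the new bond to the methylene carbon C4, and N9 the new bond to the acetoxy-bearing carbon C6. The transition state is the endo one, with acetoxy as the reference group. In this class two molecules meet at the saddle point; level, geometries and harmonic frequencies: B3LYP-D3(BJ)/def2-SVP, gas phase; both barriers count from the separated molecules. To the electronic barrier is added the change in zero-point energy, the energy that a molecule's vibrations keep even at absolute zero. A correction of +1.9 kcal/mol leads from this step's barrier of 7.0 kcal/mol in electronic energy to 8.9 kcal/mol with zero-point energy. The class is counted over 198 steps: their median correction is +1.6 kcal/mol, and four in five of them fall between +1.2 kcal/mol and +2.0 kcal/mol; the step told here lies inside that range. An estimate for a further step of the class: its electronic barrier and 1.6 kcal/mol on top, give or take 0.4 kcal/mol; at least four counted steps in five bear that out. The rule's answer for this step is 8.6 kcal/mol, the calculated barrier 8.9 kcal/mol; they part by 0.3 kcal/mol: inside the margin. On the same geometries the more reliable ωB97M-V/def2-TZVP gives this step an electronic barrier of 16.7 kcal/mol.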